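`C1C[C:7](=[O+:9][O-:1])C1.Fc1cccc(C[SH:2])c1`

Which of C7-S2, O1-H2 and S2-H2 have to be made and which broken in `C1C[C:7](=[O+:9][O-:1])C1.Fc1cccc(C[SH:2])c1>>Fc1cccc(C[S:2][C:7]2([O:9][OH:1])CCC2)c1`?

As drawn, from left to right, this step is an addition of the S-H bond of a single thiol molecule across a carbonyl oxide, computed in the gas phase.

Two bonds are new on the product side, C7-S2 and O1-H2, and one is gone, S2-H2. Let us take the molecules one at a time and see where those bonds sit. The carbonyl oxide `[O-:1][O+:9]=[C:7]1CCC1` is built on a four-membered carbon ring. One ring carbon, C7, carries the oxide unit. C7 is doubly bonded to O9, which bears the formal positive charge, and O9 is bonded to the terminal oxygen O1, which bears the formal negative charge. The thiol `Fc1cccc(C[SH:2])c1` is a benzyl thiol: S2 stands on the benzylic methylene carbon and holds H2, and the benzene ring has a fluorine meta to that methylene. C7-S2 joins the two molecules at the oxide carbon, and O1-H2 joins the thiol's hydrogen to the other end of the oxide unit. The product `[OH:1][O:9][C:7]1([S:2]Cc2cccc(F)c2)CCC1` is a single molecule with a sulfide link at S2 and a hydroperoxide group at C7, running through O9 to O1, which now holds the former H2. C7-O9 drops to a single bond. The two formal charges are gone.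

A reaction energy here is the product side's energy less the reactant side's, taken between the separate, relaxed molecules of the two sides; throughout this class two molecules become one; a single level serves throughout, B3LYP-D3(BJ)/def2-SVP in the gas phase, for geometries and harmonic frequencies too; each species counts as an ideal gas at 1 atm, 298.15 K; what is called the entropy term is minus the temperature times the change of entropy: plus where entropy is lost, minus where it is gained. For this step the calculation gives a reaction energy of -50.4 kcal/mol in electronic energy and of -32.4 kcal/mol in free energy: its correction is +18.0 kcal/mol. The entropy term alone comes to +14.1 kcal/mol: the product is one molecule where two moved and turned freely, and that motion is now vibration; the rest of the correction, +3.9 kcal/mol, is zero-point energy and thermal enthalpy. Over 30,148 computed steps of every class in which two molecules become one (up to 28 non-hydrogen atoms), the correction has a median of +18.1 kcal/mol, and four in five lie between +16.0 kcal/mol and +19.8 kcal/mol; for a similar step of a class not counted here the rule by the count of molecules says: add 18.1 kcal/mol to its electronic reaction energy; margin 2.1 kcal/mol. That margin comes from the classes counted, most of them cycloadditions, and does not hold for every class: many steps that join two molecules add only about 15 kcal/mol. In this one class 92 steps are counted: median correction +17.8 kcal/mol, four fifths of them between +17.0 kcal/mol and +19.1 kcal/mol; this step's own correction lies inside that range. To estimate the reaction energy in free energy of a further step of this class, add 17.8 kcal/mol to its electronic reaction energy and allow a margin of 1.3 kcal/mol, that range's farthest reach from its median, which covers at least four in five of the counted steps; what the margin covers is the correction's spread, not the error of a reaction energy. On this step, by the count of molecules alone, -50.4 kcal/mol plus 18.1 kcal/mol gives -32.3 kcal/mol, which lies 0.1 kcal/mol from the computed -32.4 kcal/mol: inside the count's margin of 2.1 kcal/mol. The class's rule on this step: -50.4 kcal/mol plus 17.8 kcal/mol gives -32.6 kcal/mol, which lies 0.2 kcal/mol from the computed -32.4 kcal/mol, inside the class's margin of 1.3 kcal/mol; on this step the rule by the count of molecules is the closer of the two.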